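`C[CH2:2][CH2:7][OH:9].N/[N:3]=[CH:5]\O`

Six atoms, C2, C5, N3, H9, O9 and C7, make up the ring in which the bonds change at the saddle point of the step `C[CH2:2][CH2:7][OH:9].N/[N:3]=[CH:5]\O>>[O:9]=[CH2:7].C[CH2:2][CH:5](O)[NH:3]N`. A carbon-carbon bond forms, a hydrogen-nitrogen bond forms, a carbon-carbon bond breaks, a hydrogen-oxygen bond breaks, a carbon-oxygen single bond becomes a double bond and a carbon-nitrogen double bond becomes a single bond: this pattern the step shares with the other members of its class, steps that start from two molecules, all from a public data set, all recomputed at one level. Of a structure only the changing bonds, and which of them have an atom in common, decide on membership; 10 non-hydrogen atoms is the largest member's size. One molecule is propanol, `C[CH2:2][CH2:7][OH:9]`, an unbranched chain of three carbons with a hydroxyl group at its end. Its methylene carbon C7 carries O9, and O9 carries H9. The neighbouring methylene carbon C2 is bonded to C7 and carries the methyl group. The other molecule, `N/[N:3]=[CH:5]\O`, has a double bond between C5 and N3. C5 bears a hydroxyl group and one hydrogen, and N3 bears an amino group. In this step C7-C2 breaks and C2-C5 forms, which moves the carbon chain's C2 end from C7 onto C5. O9-H9 breaks and H9-N3 forms, which moves H9 from oxygen to nitrogen. C7-O9 rises to a double bond, and C5-N3 drops to a single bond. One product is formaldehyde, `[CH2:7]=[O:9]`, whose C7 keeps its two hydrogens. In the other, `C[CH2:2][CH:5](O)[NH:3]N`, C5 now bears an ethyl group, a hydroxyl group, one hydrogen and N3, and N3 bears the former H9 and the amino group. In this class two molecules meet at the saddle point; its barriers here are measured from the separated molecules, at B3LYP-D3(BJ)/def2-SVP, on that level's own geometries and harmonic frequencies, each gas ideal at 1 atm, 298.15 K. A Gibbs free energy of activation adds to the electronic barrier the changes in zero-point energy, thermal enthalpy and, times minus the temperature, entropy. This step's barrier goes from 67.9 kcal/mol in electronic energy to 77.9 kcal/mol in free energy: by +10.0 kcal/mol. The entropy term alone comes to +12.0 kcal/mol: at the saddle point two molecules move as one unit, and free motion has turned into vibration. +11.1 kcal/mol is the median correction over 129 of the class's steps, and +9.9 kcal/mol to +12.4 kcal/mol holds four in five of them; the step told here lies inside that range. A margin of 1.3 kcal/mol around the electronic barrier plus 11.1 kcal/mol took in at least four in five of these steps: keep it for a further step. This step's own sum, 79.0 kcal/mol, misses the computed 77.9 kcal/mol by 1.1 kcal/mol: inside the margin. With the geometries unchanged, a better level, ωB97M-V/def2-TZVP, gives this step an electronic barrier of 77.8 kcal/mol.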